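`C(NCC)(c1c2CN(C(Nc3c(O)[c:4]c(OC[CH:9]=[CH2:2])c(C(C)C)c3)=O)CCc2on1)=O`

The bonds on our board are C2-C4 and C2-C9, and the step that holds them reads `C(NCC)(c1c2CN(C(Nc3c(O)[c:4]c(OC[CH:9]=[CH2:2])c(C(C)C)c3)=O)CCc2on1)=O>>c12c(c(C(NCC)=O)no1)CN(CC2)C(Nc1cc(c2[c:4](c1O)[CH2:2][CH:9]CO2)C(C)C)=O`. C2-C4 forms, and C2-C9 falls to a single bond. We draw no bond breaking. As drawn, the step is an attack of an aryl radical on an allyl group that closes a six-membered ring. Now let us look at what sits around the reacting atoms. C4 carries the open valence on the benzene ring, and it stands between two ring carbons: one bears the hydroxyl group, the other bears the ether oxygen of the allyl group. C2 is the terminal methylene of that allyl group. C9 is its inner carbon, bonded to C2 and to the methylene next to the oxygen. In the product, the open valence stands on C9.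

How far apart are C2 and C4 at the saddle? And what has become of C2-C9 there? The transition state has C2-C4 measuring 2.34 Å at the transition state and a C2-C9 distance of 1.34 Å at the transition state. Set beside that, the reactant has C2-C9 at 1.32 Å at the path's reactant end. In the product we read a C2-C4 distance of 1.51 Å at the product end and a C2-C9 distance of 1.48 Å at the end of the path.

Now we turn to the energy. How high is the climb, and where does the step come out? For these heights we note that barriers count from the minimum at the start of the path, as gas-phase electronic energy. The source of the coordinates and energies is a neural network potential, OrbMol v2. This step has a barrier that comes to 7.0 kcal/mol. The calculation pairs it with a reaction energy that comes to -41.0 kcal/mol from the first minimum to the last. A single starting conformer underlies the barrier. The potential mimics ωB97M-V/def2-TZVPD.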